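`[Ru:4]<-1(=[CH:3]C)([Cl])(<-[CH:1](C[C@@]2(CO)[C@H]([C@@H](O)[C@H](n3ccc(=O)[nH]c3=O)O2)O)=[CH2:2]1)(<-[C]1N(CCN1c1c(C)cc(C)cc1C)c1c(C)cc(C)cc1C)[Cl]`

On both sides the sugar ring keeps its uracil base, its hydroxymethyl group and its hydroxyl groups, and the methylene link from that ring still ends on C1; that is where my reply to your question, what actually moves here, begins.

Here is the step, start and end together: `[Ru:4]<-1(=[CH:3]C)([Cl])(<-[CH:1](C[C@@]2(CO)[C@H]([C@@H](O)[C@H](n3ccc(=O)[nH]c3=O)O2)O)=[CH2:2]1)(<-[C]1N(CCN1c1c(C)cc(C)cc1C)c1c(C)cc(C)cc1C)[Cl]>>[Ru:4]1([C@H:3]([CH2:2][C@@H:1]1C[C@@]1(O[C@H]([C@@H]([C@@H]1O)O)n1ccc(=O)[nH]c1=O)CO)C)([Cl])(<-[C]1N(c2c(cc(cc2C)C)C)CCN1c1c(cc(C)cc1C)C)[Cl]`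

The step is the closure of a four-membered ring from a ruthenium carbene and a bound alkene. Reading the start outward from the metal, Ru4 carries C3, which bears a methyl group, and it also holds the alkene C1-C2, whose C2 is a terminal methylene. The ligands of Ru4 at the start include a dimesityl imidazolidinylidene carbene and two chloride ligands. Those ligands sit on Ru4 in the end drawing too, beside a ring of Ru4, C3, C2 and C1. In the drawing C3-C2 forms; the side-on hold of the alkene gives way to a bond from C1 to Ru4.

The source of both geometries and energies is OrbMol v2 (a neural network potential); OrbMol v2 aims to copy ωB97M-V/def2-TZVPD, and a small network taught at this level on like steps corrected energies and geometries alike.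

The drawing leaves several things open. How far has the new bond between C3 and C2 come at the saddle point? Does C1-C2 stretch early or late? Does Ru4 let go of C3 before the new ring is complete? How does the angle at the metal change? Where does C2 end up relative to the metal?

C3-C2 is 2.10 Å in the transition structure and 1.59 Å in the second minimum. In the first minimum C1-C2 is 1.37 Å, at the transition state 1.42 Å, in the second minimum 1.59 Å. Ru4-C3 reads 1.85 Å at the saddle point, against 1.82 Å in the first minimum and 1.95 Å in the second minimum. Ru4-C1 goes from 2.14 Å in the transition structure to 1.95 Å in the second minimum. The angle C3-Ru4-C1 goes from 108° in the first minimum to 98° in the transition state and to 89° in the second minimum. At the end C2 is within reach of Ru4, a contact that is not drawn: Ru4-C2 is 2.26 Å in the transition structure and 2.19 Å in the second minimum.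

How much does the climb cost, how much the return, and how firm are those energies?

The zero is the starting form, in gas-phase electronic energy. The forward climb carries a barrier that comes to 1.1 kcal/mol. The barrier comes from one starting conformer. The second minimum faces a return barrier of 4.8 kcal/mol. The end lies 3.7 kcal/mol below the start. One barrier of the step, forward or back, lies near the method's error. The electronic energies hold no zero-point energy. All three points were computed with paired spins, as a singlet. Just this one step of the cycle was computed.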